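`Br[c:6]1[cH:7][cH:3]o[cH:4]1.C[C:5](c1ncco1)=[S:9]>>C[C@@:5]1(c2ncco2)[C@@H:4]2O[C@@H:3]([CH:7]=[C:6]2Br)[S:9]1`

`N#C[c:6]1[cH:7][cH:3]o[cH:4]1.C[C:5](c1ncco1)=[S:9]>>C[C@@:5]1(c2ncco2)[C@@H:4]2O[C@@H:3]([CH:7]=[C:6]2C#N)[S:9]1`

As drawn, from left to right, either reaction is a hetero-Diels-Alder reaction of a diene with a thiocarbonyl compound.

The one change between the two drawings sits on C6: the bromo member carries bromine there, the cyano member a cyano group. Each diene is a furan, a five-membered ring with its oxygen bonded to C3 and C4. The carbons of that ring run C4, C6, C7, C3, with double bonds drawn at C4-C6 and C7-C3. The partner is the same in both members: a thioketone whose carbon, C5, is double-bonded to sulfur, S9, and also holds a methyl group and an oxazole ring.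

In both members two bonds form: C4-C5 and C3-S9. No bond is drawn as breaking. C5-S9 drops to a single bond, C4-C6 drops to a single bond, C7-C3 drops to a single bond, and C6-C7 rises to a double bond.

C6 itself takes on no new atom from the partner. It stands right next to C4, where the new carbon-carbon bond forms, with C7 between it and C3, where the new carbon-sulfur bond forms.

Each product is a bridged bicycle. The furan oxygen spans C3 and C4, a six-membered ring runs through C3, C7, C6, C4, C5 and S9, and the bromine or the cyano group sits on C6, one end of the double bond C6-C7.

The two barriers have the same kind of zero: the separated molecules; no structure is optimised anew for either level: the geometries are those of B3LYP-D3(BJ)/def2-SVP; which barrier is the lower is said only for gaps over 1.0 kcal/mol; the numbers compared are electronic energies in the gas phase.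

For the bromo member the barrier at B3LYP/def2-SVP is 19.0 kcal/mol, for the cyano member it is 20.2 kcal/mol; between the two lies a gap of 1.2 kcal/mol, the bromo member being the lower.

The barriers at B3LYP-D3(BJ)/def2-SVP are 8.1 kcal/mol for the bromo member and 9.6 kcal/mol for the cyano member; between the two lies a gap of 1.5 kcal/mol, the bromo member being the lower.

Set against B3LYP/def2-SVP, B3LYP-D3(BJ)/def2-SVP moves the bromo member's barrier by -10.9 kcal/mol and the cyano member's by -10.6 kcal/mol: the gap (the cyano member's barrier less the bromo member's) goes from +1.2 kcal/mol to +1.5 kcal/mol and so moves by 0.3 kcal/mol.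

Taking the counted pairs of the class together, 80 pairs of 107 reactions, 11.7 kcal/mol is the median size of a barrier's move and 0.5 kcal/mol that of a gap's; eight of ten gaps move by 1.2 kcal/mol or less; the order that is called at B3LYP/def2-SVP, in 46 pairs, stands at B3LYP-D3(BJ)/def2-SVP in 38, is turned round in 1 and is too close to call in 7; this pair is one of those counted.

As for a further pair of this class, take the gap at B3LYP/def2-SVP as the estimate of the gap at B3LYP-D3(BJ)/def2-SVP, usually to within 1.2 kcal/mol; a barrier by itself moves by 11.7 kcal/mol in the median, at least twice as far as a gap (0.5 kcal/mol); these numbers are on the change of level alone, not on how true either level is.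

The gap of this pair moves by 0.3 kcal/mol, which lies within the 1.2 kcal/mol that covers eight cases of ten; the order of the two holds, with the bromo member the lower at B3LYP/def2-SVP as at B3LYP-D3(BJ)/def2-SVP.

How often such an estimate holds was counted on some computed cases of the class; for further cases it may hold less often.

Each member's transition state is the exo one; the endo paths are not compared here.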